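`[H]/N=N/[C:1](=[O:4])[CH2:5][OH:7]`

Ring first: at the saddle point the reacting atoms C1, O4, H7, O7, C5 and H5 form a ring of six atoms, in this reaction: `[H]/N=N/[C:1](=[O:4])[CH2:5][OH:7]>>[H]/N=N/[CH:1]([OH:4])[CH:5]=[O:7]`. In this step a carbon-hydrogen bond forms, a hydrogen-oxygen bond forms, a carbon-hydrogen bond breaks, a hydrogen-oxygen bond breaks, a carbon-oxygen single bond becomes a double bond and a carbon-oxygen double bond becomes a single bond; the steps of its class, steps that start from one molecule, taken from two public data sets and computed anew, all share this pattern of bonds between the same elements. The class takes in which changing bonds share an atom and leaves out all else in a structure; in size the members go up to 10 non-hydrogen atoms.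

The reactant `[H]/N=N/[C:1](=[O:4])[CH2:5][OH:7]` is an open chain of two carbons. C1 is a carbonyl carbon, double-bonded to O4, and bonded on one side to C5 and on the other to a diazene unit: two nitrogens joined by a double bond, with a hydrogen on the outer nitrogen. C5 carries H5, one further hydrogen and the hydroxyl oxygen O7, and H7 is the hydroxyl hydrogen on O7. Two hydrogens change partners here. H5 starts on C5 and ends on C1: C5-H5 breaks and C1-H5 forms. H7 starts on O7 and ends on O4: O7-H7 breaks and O4-H7 forms. C5-O7 rises to a double bond, and C1-O4 drops to a single bond. The product `[H]/N=N/[CH:1]([OH:4])[CH:5]=[O:7]` has a new hydroxyl group at C1, through O4, beside H5 and the diazene unit, and a new aldehyde group at C5, with one hydrogen on that carbon.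

The two barriers told here count from the minimum at the reactant end of the path; in this class one molecule passes through the saddle point; all at B3LYP-D3(BJ)/def2-SVP in the gas phase, the geometries and harmonic frequencies too. Vibrations keep half a quantum each even at absolute zero: the zero-point energy; its change on the way to the saddle point goes into the barrier. -2.7 kcal/mol: that is the correction of this step, whose barrier is 43.0 kcal/mol in electronic energy and 40.3 kcal/mol with zero-point energy. In the 76 steps counted for this class the median correction is -4.2 kcal/mol, four in five from -5.1 kcal/mol to -3.3 kcal/mol; this step's correction lies over that range. With only the electronic barrier of a further step in hand: take off 4.2 kcal/mol, keep 0.9 kcal/mol as margin; at least four of five counted steps lay inside. Here: 43.0 kcal/mol less 4.2 kcal/mol leaves 38.8 kcal/mol, against 40.3 kcal/mol computed: 1.5 kcal/mol apart, outside the margin.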